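The reaction as drawn is `[O-:7][c:3]1c(-c2[nH]c3ccccc3c2N=O)c2cc(Cl)c(Cl)cc2[nH]1.[CH3:8][Br:9]>>c12ccccc2[nH]c(c1N=O)-c1[c:3]([O:7][CH3:8])[nH]c2c1cc(c(Cl)c2)Cl.[Br-:9]`. On the left, C3 carries O7, the atom with the formal negative charge. The neighbours of C3 are the ring nitrogen and the ring carbon that bears the second ring system with its nitroso group. C8 is a methyl carbon with Br9 as its only heavy neighbour. O7-C8 forms and C8-Br9 breaks, and the right side shows a methoxy group on C3 beside a bromide ion. As drawn, the step is a halide displacement at carbon by an aryloxide. How high is the barrier of this step? In which kind of energy is it quoted, and from which zero is it counted? A neural network potential named OrbMol v2 yielded energies and geometries. To begin with the bare number, values are gas-phase electronic energy, measured from the separated molecules, save where noted. This step has a barrier of 12.2 kcal/mol above the separated molecules, in electronic energy. The next kind of energy on hand is free energy. The treatment of low modes after Grimme places the entropy of each vibration between that of a harmonic oscillator and that of a free rotor, the closer to the rotor the softer the vibration, and leaves zero-point energy and enthalpy harmonic. In free energy this step has a barrier of 24.6 kcal/mol above the separated molecules, in free energy (low modes treated after Grimme, 1 atm and 298 K). Between the two kinds, free energy instead of electronic energy raises the barrier counted from the separate molecules by 12.4 kcal/mol. From where is the barrier counted? Two partners offer a second zero, the pair that the substrate and the bromomethane form with each other. The step then has a barrier of 22.5 kcal/mol above the two partners' complex, in electronic energy. Between the two zeros, counting from the complex of both partners instead of the isolated molecules puts 10.3 kcal/mol on the electronic barrier. In free energy the same step has a barrier of 23.5 kcal/mol above the complex of both partners, in free energy. The barrier belongs to a single initial conformer. The potential approximates ωB97M-V in def2-TZVPD.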